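Look at the two drawn molecules before you think about any energy. The first, `[CH:9]1=[CH:8]C2([CH:2]=[CH:6]1)CC2`, is a five-membered ring with two double bonds, and its one saturated ring carbon is shared with a cyclopropane ring. C8 and C2 are the ring atoms next to that shared carbon; C9 and C6 lie between them. The second, `[CH2:4]=[CH:7]C=O`, carries an aldehyde group on C7, while C4 is a plain methylene end. In the product, `O=C[C@H:7]1[CH2:4][C@@H:8]2[CH:9]=[CH:6][C@H:2]1C21CC1`, C8-C4 forms and C2-C7 forms. C8-C9 drops to a single bond, C6-C2 drops to a single bond, C4-C7 drops to a single bond, and C9-C6 rises to a double bond. At the saddle point the reacting atoms form a ring of six, in the exo shape with the s-cis form of the aldehyde partner.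

How high should the climb be? The forecaster reasoned that the aldehyde group lowers the empty orbital of its partner. It reasoned that the ring already fixes the four-carbon unit in the needed shape, so that no conformational cost should arise there. The forecaster thought this exo, s-cis approach should lie somewhat above the best path. It expected heat to be released strongly, because two pi bonds would become two sigma bonds while the cyclopropane would stay untouched.

Now you need a convention: energies are given in electronic energy at ωB97M-V/def2-TZVP//B3LYP-D3(BJ)/def2-SVP in the gas phase, unless something else is named, and a barrier is counted from the separated molecules. The saddle point stands at a barrier of 15.7 kcal/mol in electronic energy above the separated molecules at ωB97M-V/def2-TZVP//B3LYP-D3(BJ)/def2-SVP in the gas phase. The blind forecast of 15.0 kcal/mol for the barrier in electronic energy above the separated molecules at ωB97M-V/def2-TZVP//B3LYP-D3(BJ)/def2-SVP in the gas phase was 0.7 kcal/mol too low, which counts as a hit. For the product side you get a reaction energy of -25.8 kcal/mol in electronic energy between the separate, relaxed molecules of the two sides at ωB97M-V/def2-TZVP//B3LYP-D3(BJ)/def2-SVP in the gas phase. On the energy of reaction: the blind forecast of -30.0 kcal/mol for the reaction energy in electronic energy between the separate, relaxed molecules of the two sides at ωB97M-V/def2-TZVP//B3LYP-D3(BJ)/def2-SVP in the gas phase was 4.2 kcal/mol too low.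

Is that the only barrier you can quote for this saddle point? Walk through the kinds of energy. Zero-point energy is the vibrational energy that a molecule keeps even in its lowest vibrational state. With it included, the calculation has a barrier of 17.5 kcal/mol in electronic energy with zero-point energy above the separated molecules at ωB97M-V/def2-TZVP//B3LYP-D3(BJ)/def2-SVP in the gas phase. The next kind is enthalpy, with a barrier of 16.7 kcal/mol in enthalpy above the separated molecules at ωB97M-V/def2-TZVP//B3LYP-D3(BJ)/def2-SVP in the gas phase. Then comes free energy: going from electronic energy to free energy (harmonic, 1 atm) at B3LYP-D3(BJ)/def2-SVP in the gas phase raises the barrier, counted from the separated molecules, by 14.7 kcal/mol. Treat the low modes after Grimme and you read a barrier of 30.5 kcal/mol in free energy (low modes after Grimme, 1 atm) above the separated molecules at ωB97M-V/def2-TZVP//B3LYP-D3(BJ)/def2-SVP in the gas phase. Change the standard state and the same treatment yields a barrier of 28.6 kcal/mol in free energy (low modes after Grimme, 1 M) above the separated molecules at ωB97M-V/def2-TZVP//B3LYP-D3(BJ)/def2-SVP in the gas phase.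

And from where do you count? The two partners can form a complex on the way, and from it the climb is a barrier of 19.1 kcal/mol in electronic energy above the complex of the two partners at ωB97M-V/def2-TZVP//B3LYP-D3(BJ)/def2-SVP in the gas phase. At the level of the geometry, counted from the complex of the two partners the barrier in electronic energy at B3LYP-D3(BJ)/def2-SVP in the gas phase is 5.9 kcal/mol higher than counted from the separated molecules. One caution: in a basis of this size each partner borrows the other's basis functions once the two are close, which lowers the complex and the transition state by a few kcal/mol against the separated molecules (basis-set superposition).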